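`C[CH:2]([N:1]=O)[O:9][C:4](N)=O`

C2 carries a methyl group and a nitroso group on the left-hand side of the step as drawn: `C[CH:2]([N:1]=O)[O:9][C:4](N)=O>>C[CH:2]=[O:9].N[C:4](=O)[N:1]=O`. This step is classed by the bonds that change in it: a carbon-nitrogen bond forms, a carbon-nitrogen bond breaks, a carbon-oxygen bond breaks and a carbon-oxygen single bond becomes a double bond; the other members are steps that start from one molecule, taken from two public data sets and computed anew, that share this pattern. The sorting looks at the changing bonds and at which of them share an atom, at nothing beyond in the molecule; the members hold up to 10 non-hydrogen atoms. In the reactant `C[CH:2]([N:1]=O)[O:9][C:4](N)=O`, C2 is a saturated carbon bearing the methyl group, one hydrogen, N1 and O9. N1 is the nitrogen of the nitroso group, joined to C2 by a single bond and to its own oxygen by a double bond. O9 bridges C2 and C4, and C4 is a carbonyl carbon that also bears an amino group. The atoms C4 and N1 are linked in the reactant through C2 and O9 alone. In the step, C2-N1 and C4-O9 break, C4-N1 forms, and C2-O9 rises to a double bond. At the saddle point the reacting atoms C2, N1, C4 and O9 form a ring of four atoms. One molecule gives two: acetaldehyde `C[CH:2]=[O:9]`, in which C2 is now a carbonyl carbon double-bonded to O9, and `N[C:4](=O)[N:1]=O`, in which C4 now bears the nitroso group through N1, next to its amino group and carbonyl oxygen. On geometries from B3LYP-D3(BJ)/def2-SVP throughout: electronic energies in the gas phase, with barriers from the minimum at the reactant end of the path. 46.3 kcal/mol at B3LYP-D3(BJ)/def2-SVP, 51.4 kcal/mol at ωB97M-V/def2-TZVP: this step's barrier moves by +5.1 kcal/mol between the two. For that change the class's median is +1.0 kcal/mol over 128 steps computed alike; eight of ten lie between -1.4 kcal/mol and +4.9 kcal/mol; this step lies over the upper end of that span. A median move of +1.0 kcal/mol is less than the scatter around it: the allowance counts for more than the median; what carries over to a next step computed alike is the barrier at B3LYP-D3(BJ)/def2-SVP plus the class's median, with an allowance of 3.9 kcal/mol, as an estimate of the barrier at ωB97M-V/def2-TZVP: eight of ten or more of the counted steps lay inside. This step's own barriers, 46.3 kcal/mol at B3LYP-D3(BJ)/def2-SVP and 51.4 kcal/mol at ωB97M-V/def2-TZVP, differ by 5.1 kcal/mol; with the median added the sum reads 47.3 kcal/mol and misses by 4.1 kcal/mol: outside the allowance. This step is one of the 128 steps counted.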